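To be made in `CC(C)C[C:6]([C:3](C)=[O:10])=[C:7]=[O:8].[CH2:4]=[O:1]>>CC(C)C[C:6]1=[C:3](C)[O:10][CH2:4][O:1][C:7]1=[O:8]` are the bonds O10-C4 and C7-O1; to be broken outright, none. As drawn, from left to right, this step is a [4+2] cycloaddition of an alpha-oxoketene with a carbonyl compound to a 1,3-dioxin-4-one. The oxoketene `C[C:3](=[O:10])[C:6](=[C:7]=[O:8])CC(C)C` holds its reacting atoms in one chain: O10 is double-bonded to C3, C3 is singly bonded to C6, C6 is double-bonded to C7, and C7 is double-bonded to O8. Beyond this chain, C3 bears a methyl group and C6 bears an isobutyl group, so neither carbon carries a hydrogen atom. C7 bears nothing besides C6 and O8. The other reactant, `[CH2:4]=[O:1]`, is formaldehyde: C4 carries two hydrogen atoms and is double-bonded to O1, and no substituent stands on either atom. The four atoms O10, C3, C6 and C7 make up one component of the ring closure, and the two atoms C4 and O1 make up the other. The acetyl oxygen O10 attaches to the methylene carbon C4, and the ketene carbon C7 attaches to the formaldehyde oxygen O1. O10-C3 drops to a single bond, C6-C7 drops to a single bond, and C4-O1 drops to a single bond. C3-C6 rises to a double bond. C7-O8 is drawn double on both sides of the arrow. New in `C[C:3]1=[C:6](CC(C)C)[C:7](=[O:8])[O:1][CH2:4][O:10]1` is a six-membered ring of C6, C3, O10, C4, O1 and C7: C4 now stands as a methylene group between two ring oxygens, and C7 is an ester carbonyl carbon bearing O8. On geometries from B3LYP-D3(BJ)/def2-SVP throughout: electronic energies in the gas phase, with barriers from the separated molecules. At B3LYP-D3(BJ)/def2-SVP this step's barrier is 2.2 kcal/mol, at B3LYP-D3(BJ)/def2-TZVP 5.5 kcal/mol: a move by +3.3 kcal/mol. Among the 67 steps of its class computed alike the median move is +4.4 kcal/mol; between +3.5 kcal/mol and +5.4 kcal/mol lie eight of ten: this step lies under the lower end of that span. Add the class's median to a barrier at B3LYP-D3(BJ)/def2-SVP: in eight of ten or more of these steps the sum lay within 1.0 kcal/mol of the barrier at B3LYP-D3(BJ)/def2-TZVP; on a next step of the class allow for as much. This step's own sum, 6.6 kcal/mol, misses its barrier at B3LYP-D3(BJ)/def2-TZVP by 1.1 kcal/mol: more than the allowance; with nothing added the two barriers lie 3.3 kcal/mol apart; this step is one of the 67 steps counted.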